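What lay open to the forecaster was the drawn reaction with its changing bonds, and what stayed hidden was every number of the calculation. The step as drawn is `C/[N+:1]([CH2-:3])=[CH:2]/C.C[C:8]#[C:7]C(F)(F)F>>C[N:1]1[CH2:3][C:8](C)=[C:7](C(F)(F)F)[C@@H:2]1C`. The step drawn here, read from left to right, is a 1,3-dipolar cycloaddition of an azomethine ylide to an alkyne. Partner A is `[CH2-:3]/[N+:1](C)=[CH:2]\C`, which bears N1, C2 and C3, and partner B is `C[C:8]#[C:7]C(F)(F)F`, which bears C7 and C8.

What can be read off the drawing? N1 carries a methyl group and a formal positive charge. C3 is a methylene end bonded to N1, and it bears a formal negative charge. C2 carries a methyl group and one hydrogen, and it is double-bonded to N1. In partner B, C7 carries the trifluoromethyl group and C8 carries a methyl group, with a triple bond between these two carbons. Two bonds form, C2-C7 and C3-C8, and they close a ring of five atoms: N1, C2, C7, C8 and C3. C2-N1 drops to a single bond. C7-C8 is drawn double in the product.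

How easily would the two partners react? The forecaster judged partner A to be the electron-rich side and partner B the electron-poor one. It expected the trifluoromethyl group to activate the alkyne. The forecaster reasoned that a dipole high in energy would react readily with such an alkyne. It assumed that the complex would already have paid some of the entropy cost. A figure for the barrier above the complex would rest on these thoughts.

Would the two ends of the ring close alike? The forecaster reasoned that C3 would carry the greater share of the negative charge and would be the better nucleophilic end. It expected the electrophilic site to be C8, the alkyne carbon remote from the trifluoromethyl group. The forecaster reasoned that attack there would leave negative character on C7, where that group could stabilize it. C3-C8 should therefore lead and should be noticeably shorter at the transition state. The forecaster expected C2-C7 to lag and stay long because it would join two substituted carbons.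

Where on the path would the transition state lie? The forecaster reasoned that a strongly exergonic step with a low barrier would have an early transition state. It expected both forming bonds to be still distant from their final lengths, with the ring only beginning to close.

Now the optimised structure, and the first of the two new bonds. The calculation has C2-C7 measuring 2.54 Å at the transition state; the forecast of 2.45 Å for C2-C7 came out 0.09 Å too short, which counts as a hit. The second new bond appears as C3-C8 measuring 2.58 Å, and the forecast of 2.20 Å for C3-C8 came out 0.38 Å too short. Set side by side, C3-C8 at the transition state, 2.58 Å, is longer than C2-C7, 2.54 Å. In the finished ring the path ends with C2-C7 measuring 1.52 Å at the product end of the path and C3-C8 measuring 1.51 Å.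

How far have the bonds changed at that point? The bond orders are of Wiberg's kind, in the IAO basis and the charges are IAO charges, at B3LYP-D3(BJ)/def2-SVP. The new bonds show a bond order of 0.16 for C2-C7 at the transition state and a bond order of 0.19 for C3-C8. The bonds already present show a bond order of 1.36 for C2-N1, a bond order of 2.55 for C7-C8 and a bond order of 1.33 for C3-N1. On average the two forming bonds stand at 16% of their change in bond order, and the blind forecast that the transition state would be early holds: this is an early transition state. Along the path the bonds change in one stage, and along the path C3-C8 and C2-C7 change together.

What does the path cost, and what does it return? Here the level is ωB97M-V/def2-TZVP//B3LYP-D3(BJ)/def2-SVP in the gas phase, energies are told in free energy (low modes after Grimme, 1 M) and a barrier is measured from the complex of the two partners, save where something else is named. Bending the partners into shape comes first in the account: the electronic distortion energy of partner B at B3LYP-D3(BJ)/def2-SVP in the gas phase, 7.0 kcal/mol, is larger than that of partner A, 4.4 kcal/mol. Against that stands an electronic interaction energy of -18.1 kcal/mol between the two distorted partners at the transition state at B3LYP-D3(BJ)/def2-SVP in the gas phase. Across the step as a whole the path shows a reaction energy of -76.6 kcal/mol at ωB97M-V/def2-TZVP//B3LYP-D3(BJ)/def2-SVP in the gas phase, in free energy (low modes after Grimme, 1 M), between the minima at the two ends of the path.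

One height remains. The climb comes out as a barrier of 5.0 kcal/mol at ωB97M-V/def2-TZVP//B3LYP-D3(BJ)/def2-SVP in the gas phase, in free energy (low modes after Grimme, 1 M), above the complex of the two partners. The blind forecast of 14.0 kcal/mol for the barrier in free energy (low modes after Grimme, 1 M) above the complex of the two partners at ωB97M-V/def2-TZVP//B3LYP-D3(BJ)/def2-SVP in the gas phase came out 9.0 kcal/mol too high.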